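`O=[C:3]=[CH:6]F.C1CC([CH:1]=[O:2])C1`

Read from the structures, a fluorine atom and a hydrogen sit on C6 of the ketene `O=[C:3]=[CH:6]F`, and the neighbouring C3 bears an unlabelled oxygen through a double bond. A hydrogen and a cyclobutyl ring sit on C1 of the aldehyde `C1CC([CH:1]=[O:2])C1`, and O2 is the carbonyl oxygen on that same carbon. The product drawn from these two molecules is `O=[C:3]1[C@H:6](F)[C@@H:1](C2CCC2)[O:2]1`. The step drawn here, read from left to right, is a [2+2] cycloaddition of a ketene with a carbonyl compound to a beta-lactone. All three structures are neutral, with no formal charge drawn on any atom. In the ketene, C6 and C3 are joined by a double bond, and C3 is the central carbon of the cumulated chain. In the aldehyde, C1 is joined to O2 by a double bond and to one carbon of the cyclobutane ring. Two bonds form between the partners. C6-C1 is a new carbon-carbon bond, and it joins the fluorine-bearing carbon of the ketene to the carbonyl carbon of the aldehyde. C3-O2 is a new carbon-oxygen bond, and it joins the central carbon of the ketene to the aldehyde's oxygen. C6-C3 drops to a single bond, and C1-O2 drops to a single bond. New in the product is a four-membered lactone ring of C3, C6, C1 and O2, in which C6 bears fluorine and hydrogen, C1 bears hydrogen and the cyclobutyl ring, and C3 bears the carbonyl oxygen outside the ring. C6 and C1 are drawn as stereocentres, each with a defined configuration. On geometries from B3LYP-D3(BJ)/def2-SVP throughout: electronic energies in the gas phase, with barriers from the separated molecules. This step's barrier reads 11.3 kcal/mol at M06-2X/def2-TZVP and 10.5 kcal/mol at ωB97M-V/def2-TZVP, a move by -0.8 kcal/mol. Eight of ten of the 357 steps of its class computed alike show a move between -1.3 kcal/mol and 0.0 kcal/mol, with a median of -0.9 kcal/mol: this step lies inside that span. Add the class's median to a barrier at M06-2X/def2-TZVP: in eight of ten or more of these steps the sum lay within 0.9 kcal/mol of the barrier at ωB97M-V/def2-TZVP; on a next step of the class allow for as much. Held against this step: the sum, 10.4 kcal/mol, lies 0.1 kcal/mol from the barrier at ωB97M-V/def2-TZVP, 10.5 kcal/mol: inside the allowance.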